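Groups on the reacting atoms, straight off the drawing of `O=[c:9]1[o:6][c:4](-c2ccccc2)[n:7][n:2]1-c1ccc(Cl)cc1>>O=[C:9]=[O:6].Clc1ccc([N-:2][N+:7]#[C:4]c2ccccc2)cc1`: C4 carries a phenyl group, N2 carries a para-chlorophenyl group, and C9 carries the exocyclic carbonyl oxygen. O6 and N7 each have just their two ring neighbours.

The step drawn here, read from left to right, is a loss of carbon dioxide from a 1,3,4-oxadiazol-2(3H)-one to a nitrile imine.

The reactant is a single neutral molecule, `O=[c:9]1[o:6][c:4](-c2ccccc2)[n:7][n:2]1-c1ccc(Cl)cc1`. Its ring has five atoms. Going round: C9, O6, C4, N7, N2, and back to C9. C9 is the carbonyl carbon, bonded to O6 on one side and to N2 on the other. C4 is bonded to O6 by a single bond and, in the Kekulé drawing, to N7 by a double bond. N7 and N2 are joined by a single bond, and that nitrogen-nitrogen bond stays intact from left to right.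

Two ring bonds break: C4-O6 and N2-C9. These two share no atom, so the ring opens into two pieces. One piece holds C9, O6 and the carbonyl oxygen. The other holds C4, N7 and N2 with their aryl groups. Every bond that changes lies within these five ring atoms, and the drawing has the aryl groups unchanged on their atoms.

In the small product, `O=[C:9]=[O:6]`, C9-O6 rises to a double bond, and C9 now bears two doubly bonded oxygens. The other product is the open chain `Clc1ccc([N-:2][N+:7]#[C:4]c2ccccc2)cc1`. Here C4-N7 is drawn as a triple bond, N7 bears a formal positive charge, and N2 bears a formal negative charge.

Both barriers count from the reactant at its lowest located minimum, at B3LYP-D3(BJ)/def2-SVP in the gas phase, with geometries and harmonic frequencies of that level; in this class one molecule passes through the saddle point. Added here is the change in zero-point energy, the energy that a molecule's vibrations keep even at absolute zero. In electronic energy 53.4 kcal/mol, with zero-point energy 50.1 kcal/mol: this reaction's correction comes to -3.3 kcal/mol. Four in five of 83 counted reactions of the class show a correction from -3.6 kcal/mol to -3.0 kcal/mol, median -3.3 kcal/mol. Taking 3.3 kcal/mol off the electronic barrier of each of these reactions gave the one with zero-point energy to within 0.3 kcal/mol in at least four cases in five: the margin to keep. Here: 53.4 kcal/mol less 3.3 kcal/mol leaves 50.1 kcal/mol, against 50.1 kcal/mol computed: 0.0 kcal/mol apart, inside the margin.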